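In `Fc1cc(F)cc(/[CH:6]=[S+:8]/[O-:1])c1.CS[CH:4]=[CH2:9]>>CS[C@@H:4]1[C@H:6](c2cc(F)cc(F)c2)[S:8][O:1][CH2:9]1`, C6 of the sulfine carries one hydrogen and a phenyl ring with a fluorine atom at each meta position, and it is doubly bonded to S8. S8 bears a formal positive charge and is joined to O1, which bears a formal negative charge. On the alkene, C4 carries one hydrogen and the methylthio group, whose sulfur is bonded directly to that carbon, while C9 is a methylene end with two hydrogens. As drawn, from left to right, this step is a 1,3-dipolar cycloaddition of a sulfine (a thiocarbonyl oxide) to an alkene. This sulfine has two forms, and this step starts from the one with the larger group on carbon across from the oxygen; its barrier and reaction energy count from that form alone. Two bonds form between the partners. C6-C4 forms between the aryl-bearing carbon of the sulfine and the sulfur-bearing carbon of the alkene, and O1-C9 forms between the negatively charged oxygen and the methylene end. In the same step, C6-S8 drops to a single bond and C4-C9 drops to a single bond. The product is a neutral five-membered ring of three carbons, S8 and O1, with the methylthio group on C4 next to the aryl ring on C6. Both of these carbons are stereocentres as drawn. S8 now has two single bonds, to C6 and O1, and C9 is bonded to O1 and C4. The two barriers are taken from the separated molecules; one level serves throughout, B3LYP-D3(BJ)/def2-SVP in the gas phase, for geometries and harmonic frequencies too; in this class two molecules meet at the saddle point. To the electronic barrier is added the change in zero-point energy, the energy that a molecule's vibrations keep even at absolute zero. A correction of +1.7 kcal/mol leads from this step's barrier of 5.1 kcal/mol in electronic energy to 6.8 kcal/mol with zero-point energy. In the 491 steps counted for this class the median correction is +1.5 kcal/mol, four in five from +1.3 kcal/mol to +1.8 kcal/mol; this step's correction lies inside that range. With 1.5 kcal/mol added, the electronic barrier met the barrier with zero-point energy within 0.3 kcal/mol in at least four of five counted steps; the same serves for a further step of the class. Checked on this step itself: 6.6 kcal/mol from the rule, 6.8 kcal/mol from the calculation, a distance of 0.2 kcal/mol, inside the margin.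

How often such an estimate holds was counted on some computed cases of the class; for further cases it may hold less often.

The def2-SVP basis is too small for the bonds of oxidised sulfur. This step's electronic barrier is better taken from ωB97M-V/def2-TZVP, which on the same geometries gives 17.7 kcal/mol.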